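In `CC(=O)[N-:7]/[N+:9](C)=[N:3]/C` an acetyl group sits on N7, which carries the formal negative charge, a methyl group sits on the central N9, which carries the formal positive charge, and a further methyl group sits on N3. In `C/[CH:5]=[CH:2]/CC#N` the double bond joins C5, bearing a methyl group, to C2, bearing a cyanomethyl group; each of these two carbons carries one hydrogen, and the two substituents are drawn trans across the double bond. The product is `CC(=O)[N:7]1[N:9](C)[N:3](C)[C@H:5](C)[C@H:2]1CC#N`. As drawn, from left to right, this step is a 1,3-dipolar cycloaddition of an azimine to an alkene. Two bonds form: N3-C5 forms between the methyl-bearing end of the azimine and the methyl-bearing alkene carbon, and N7-C2 forms between the acetyl-bearing end and the carbon with the cyanomethyl group. N3-N9, drawn double in the azimine, drops to a single bond, and C5-C2 drops to a single bond as well. N7, N9, N3, C5 and C2 make up a five-membered ring in the product, which is drawn with no formal charge, and C5 and C2 are stereocentres there. Barriers are told in electronic energy, at B3LYP-D3(BJ)/def2-SVP; each barrier stands above the separated molecules; a solvent model enters by single points alone, on the geometries optimised in the gas phase. The transition state computed for this step is the endo one. This step has a barrier of 10.7 kcal/mol in a conductor-like polarizable continuum model of acetonitrile and one of 10.4 kcal/mol in the SMD (solvation model based on density) continuum model of acetonitrile; that makes a shift of -0.3 kcal/mol. Looking at all 224 counted steps of this class, the shift of the barrier has -0.7 kcal/mol as its median and -1.2 kcal/mol to -0.3 kcal/mol as the span of eight in ten; this step is one of the counted; it lies at the upper edge of that span. Where a further step of this class comes in, the barrier in the SMD model of acetonitrile is estimated as the one in the conductor-like model of acetonitrile less 0.7 kcal/mol, in most cases within 0.5 kcal/mol, the span's greatest distance from the median; the margin is as wide as the shift scatters in the class and says nothing of a model's accuracy; more than half of the median shift is margin here (0.5 kcal/mol of 0.7 kcal/mol): the direction carries to a further step, the size much less so. Taking this step as the case, 10.7 kcal/mol less 0.7 kcal/mol is 10.0 kcal/mol, beside 10.4 kcal/mol computed in the SMD model of acetonitrile, a distance of 0.4 kcal/mol, inside the margin; the barrier in the conductor-like model of acetonitrile, left as it is, lies 0.3 kcal/mol from the value computed in the SMD model of acetonitrile: nearer than the rule's estimate.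

How often such an estimate holds was counted on some computed cases of the class; for further cases it may hold less often.

On the same geometries the more reliable ωB97M-V/def2-TZVP puts this step's gas-phase barrier 7.7 kcal/mol higher than B3LYP-D3(BJ)/def2-SVP does.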